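Which bonds change when a methyl-bearing nitrile ylide meets methylcyclopropene, and how high is the barrier of that step?

The ylide is `C[C:1]#[N+:2][CH2-:9]`. C1 carries a methyl group and is joined to N2 by a triple bond as drawn; N2 bears the formal positive charge, and C9 is a methylene end with the formal negative charge. The partner is `C[C:5]1=[CH:4]C1`, a three-membered ring with one double bond, C5-C4. C5 carries a methyl group, C4 carries one hydrogen, and the third ring atom is a methylene carbon.

The ylide therefore offers two carbon ends, C1 and C9, with N2 between them, and the ring offers the two carbons of its double bond. Two ways of pairing these ends can be drawn, and the methyl group on C5 makes them different. The product as drawn shows which pairing this step takes: `C[C:1]1=[N:2][CH2:9][C@H:4]2C[C@@:5]12C`. In it C1 is bonded to C5, and C9 is bonded to C4. The two methyl-bearing carbons thus stand side by side, while the methylene carbon C9 sits between N2 and C4.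

Three atoms of the ylide and two of the cyclopropene have joined into a ring of five, and this ring shares the C4 and C5 edge with the three-membered ring, which is still there with its methylene carbon. C1-C5 forms and C9-C4 forms in the same step, and C5-C4 drops to a single bond. The carbon-nitrogen triple bond of the ylide stands as a double bond in the product, and the two formal charges are gone. What remains to ask is how high the saddle point of this step lies.

Each number in a solvent rests on single points at the gas-phase geometries, in electronic energy at B3LYP-D3(BJ)/def2-SVP, and is set against the gas phase; the barrier is counted from the complex of the two partners; up to 0.5 kcal/mol counts as about the same. For this step the calculation arrives at a barrier of 6.3 kcal/mol in the gas phase. With the conductor-like model, acetonitrile raises the barrier by 0.3 kcal/mol; toluene raises it by 0.1 kcal/mol: both count as about the same as in the gas phase. With SMD, acetonitrile raises the barrier by 0.3 kcal/mol; toluene raises it by 0.3 kcal/mol: both count as about the same as in the gas phase. The conductor-like model and SMD lie within 0.5 kcal/mol of each other in the barrier, for each solvent. Charges are IAO charges. As drawn, the labelled atoms are C1, N2 and C9 of the ylide and C4 and C5 of the ring double bond; at them C1-C5 and C9-C4 form, and C5-C4 drops to a single bond. At the transition state the labelled atoms bear about as much charge, signs aside, as at the reactant end of the path. Of every 100 steps computed alike whose labelled atoms bear about as much charge, signs aside, at the transition state, acetonitrile in the conductor-like model lowers the barrier in 51, leaves it about the same in 33 and raises it in 16: this step is one of the 33 with about the same barrier; in SMD acetonitrile leaves this step's barrier about the same.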